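How close can someone get to this transition state by looking only at the drawn structures?

Let us begin with what the forecaster could see, and what not. It could see the structures, the bonds that change, the level, the medium and what was asked, but it could see no number from the calculation. The drawn reaction is `CC[C:8](=[O:7])/[CH:4]=[C:3](/C)[O:9][C:5](=O)c1ncco1>>CC/[C:8]([O:7][C:5](=O)c1ncco1)=[CH:4]/[C:3](C)=[O:9]`. The step drawn here, read from left to right, is a 1,5-shift of an acyl group between the two oxygens of an enol ester of a 1,3-dicarbonyl compound.

Read the left side slowly. O9 sits on C3 and carries the acyl carbon C5, while the ketone oxygen O7 sits on C8. C3 bears a methyl group and C8 bears an ethyl group. The bond O7-C5 forms and O9-C5 breaks. On the right, C3-O9 has risen to a double bond and O7-C8 has dropped to a single bond. C8-C4 has risen to a double bond and C4-C3 has dropped to a single bond.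

The forecaster pictured a bridging transition state with C5 partly bonded to both oxygens. It reasoned that the electron-poor ring on the acyl group should stabilize this bridge. It also reasoned that negative charge spread over the chain from O7 to O9 should stabilize it. The forecaster concluded that the barrier should lie well below those of bond homolysis. The forecaster judged ethyl and methyl to be nearly equivalent donors. A nearly degenerate step of this kind should then have a symmetric, central transition state. Both carbon-oxygen bonds were expected to be stretched beyond a normal single bond and to stop short of full separation. The forecaster expected O9-C5 to be slightly the shorter of the two, since it judged the ethyl side the marginally better donor.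

Now let us walk through the calculation, one question at a time. How high is the step? The level is ωB97M-V/def2-TZVP//B3LYP-D3(BJ)/def2-SVP in the gas phase and the energies are given in free energy (low modes after Grimme, 1 atm), unless something else is named; a barrier is counted from the reactant at its lowest located minimum. For the whole step the calculation gives a reaction energy of 0.4 kcal/mol in free energy (low modes after Grimme, 1 atm) between the separate, relaxed molecules of the two sides at ωB97M-V/def2-TZVP//B3LYP-D3(BJ)/def2-SVP in the gas phase. The climb itself is a barrier of 15.2 kcal/mol in free energy (low modes after Grimme, 1 atm) above the reactant at its lowest located minimum at ωB97M-V/def2-TZVP//B3LYP-D3(BJ)/def2-SVP in the gas phase. The blind forecast of 22.0 kcal/mol for the barrier in free energy (low modes after Grimme, 1 atm) above the reactant at its lowest located minimum at ωB97M-V/def2-TZVP//B3LYP-D3(BJ)/def2-SVP in the gas phase was 6.8 kcal/mol too high.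

What about the bond that forms? The new link appears as O7-C5 measuring 1.38 Å at the product end of the path. The optimised structure has O7-C5 measuring 1.69 Å at the transition state. The forecast of 1.97 Å for O7-C5 was 0.28 Å too long.

And the bond that breaks? The path opens with O9-C5 measuring 1.38 Å at the reactant end of the path. The optimised structure has O9-C5 measuring 1.69 Å at the transition state. The forecast of 1.92 Å for O9-C5 was 0.23 Å too long.

What does the rest of the structure do? By bond order is meant the Wiberg bond order in the IAO basis, by charge the IAO charge, at B3LYP-D3(BJ)/def2-SVP. Along the path the bonds change in one stage, and along the path O7-C5 and O9-C5 change together. In the chain, the computed structure has a bond order of 1.36 for C8-C4 at the transition state beside a bond order of 1.36 for C4-C3. The two outer links of the chain show a bond order of 1.38 for C3-O9 beside a bond order of 1.38 for O7-C8.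

The two oxygens carry -0.43 e on O7 at the reactant end of the path and -0.32 e on O9. The saddle of the path has -0.37 e on O7 at the transition state and -0.37 e on O9.

How far have the two bonds to C5 come? The computed values are a bond order of 0.52 for O7-C5 and a bond order of 0.52 for O9-C5. O7-C5 stands at 52% of its change in bond order, and O9-C5 stands at 48% of its change in bond order. The two forming and breaking bonds have made 50% of their change in bond order on average. The blind forecast that the transition state would be central holds: this is a central transition state.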